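`CC/[CH:7]=[N+:2](/C)[O-:5].C[C:4](C)=[CH:9]C(F)(F)F`

I look at the two molecules as drawn. In the nitrone, C7 carries an ethyl group and a hydrogen and is double-bonded to N2. N2 carries a methyl group and O5. N2 bears the formal positive charge, and O5 bears the formal negative charge. In the alkene, C4 carries two methyl groups and is double-bonded to C9. C9 carries a hydrogen and the trifluoromethyl group. Written out, the step is `CC/[CH:7]=[N+:2](/C)[O-:5].C[C:4](C)=[CH:9]C(F)(F)F>>CC[C@H:7]1[N:2](C)[O:5][C:4](C)(C)[C@H:9]1C(F)(F)F`. As drawn, from left to right, this step is a 1,3-dipolar cycloaddition of a nitrone to an alkene.

I read off the changes. C7-C9 forms. O5-C4 forms. C7-N2 drops to a single bond. C9-C4 drops to a single bond. The product is a five-membered ring of C7, N2, O5, C4 and C9, with the ethyl group still on C7, the trifluoromethyl group on C9 and both methyl groups on C4.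

The transition state has the exo shape. I take the saddle point and the minima on both sides as optimised at B3LYP-D3(BJ)/def2-SVP. Every other level here is a single point on those structures. Now my questions. How high is the saddle point above the separated molecules? How much does each level change that figure, and in which direction? Where does the product end lie? Energies are given in electronic energy at B3LYP-D3(BJ)/def2-SVP in the gas phase and a barrier is counted from the separated molecules, unless something else is named.

I take the shifts ahead of the barriers. The dispersion term of the reference level is my opening case. At B3LYP-D3(BJ)/def2-SVP, in electronic energy, the D3(BJ) dispersion term lowers the barrier, counted from the separated molecules, by 10.7 kcal/mol. Now I change the level itself. With B3LYP-D3(BJ)/def2-SVP as the reference, M06-2X/6-31G(d)//B3LYP-D3(BJ)/def2-SVP gives a barrier, counted from the separated molecules, that is 1.6 kcal/mol higher, in electronic energy in the gas phase. I commit to the next single point. With B3LYP-D3(BJ)/def2-SVP as the reference, PBE0-D3(BJ)/def2-SVP//B3LYP-D3(BJ)/def2-SVP moves the barrier, counted from the separated molecules, by no more than 0.4 kcal/mol, in electronic energy in the gas phase: the two values count as about the same. Two levels remain. With B3LYP-D3(BJ)/def2-SVP as the reference, ωB97M-V/def2-TZVP//B3LYP-D3(BJ)/def2-SVP gives a barrier, counted from the separated molecules, that is 6.4 kcal/mol higher, in electronic energy in the gas phase. The last shift closes the list. With B3LYP-D3(BJ)/def2-SVP as the reference, ωB97X-D/6-311+G(d,p)//B3LYP-D3(BJ)/def2-SVP gives a barrier, counted from the separated molecules, that is 6.3 kcal/mol higher, in electronic energy in the gas phase.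

With the shifts in hand, I write down the barriers themselves, in that same order of levels. Keeping the structures of the saddle point and of the minima on both sides as B3LYP-D3(BJ)/def2-SVP gave them, the barrier in electronic energy above the separated molecules in the gas phase is 8.2 kcal/mol at B3LYP-D3(BJ)/def2-SVP, 18.9 kcal/mol at B3LYP/def2-SVP, 9.8 kcal/mol at M06-2X/6-31G(d), 7.8 kcal/mol at PBE0-D3(BJ)/def2-SVP, 14.6 kcal/mol at ωB97M-V/def2-TZVP and 14.5 kcal/mol at ωB97X-D/6-311+G(d,p).

One question is left: where does the product end lie against the separate molecules? The calculation gives a -29.6 kcal/mol reaction energy in electronic energy between the separate, relaxed molecules of the two sides at B3LYP-D3(BJ)/def2-SVP in the gas phase, and beside it stands a -19.5 kcal/mol reaction energy in electronic energy between the separate, relaxed molecules of the two sides at B3LYP/def2-SVP//B3LYP-D3(BJ)/def2-SVP in the gas phase. Next in the computed series come a -39.8 kcal/mol reaction energy in electronic energy between the separate, relaxed molecules of the two sides at M06-2X/6-31G(d)//B3LYP-D3(BJ)/def2-SVP in the gas phase and a -36.1 kcal/mol reaction energy in electronic energy between the separate, relaxed molecules of the two sides at PBE0-D3(BJ)/def2-SVP//B3LYP-D3(BJ)/def2-SVP in the gas phase. The series closes with a -32.3 kcal/mol reaction energy in electronic energy between the separate, relaxed molecules of the two sides at ωB97M-V/def2-TZVP//B3LYP-D3(BJ)/def2-SVP in the gas phase and a -30.4 kcal/mol reaction energy in electronic energy between the separate, relaxed molecules of the two sides at ωB97X-D/6-311+G(d,p)//B3LYP-D3(BJ)/def2-SVP in the gas phase.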